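The chloro member is drawn as `Cl[C:6](=[CH2:5])[CH:8]=[O:3].C1C[CH:9]=[CH:7]O1>>Cl[C:6]1=[CH:8][O:3][C@@H:7]2OCC[C@@H:9]2[CH2:5]1`, and the fluoro member as `F[C:6](=[CH2:5])[CH:8]=[O:3].C1C[CH:9]=[CH:7]O1>>F[C:6]1=[CH:8][O:3][C@@H:7]2OCC[C@@H:9]2[CH2:5]1`. Read from left to right, both reactions drawn here are of one class: each is a hetero-Diels-Alder reaction of a heterodiene with an alkene.

The two reactions differ in a single atom on C6: the chloro member carries chlorine there, the fluoro member fluorine. In both, the heterodiene is an unsaturated aldehyde, a chain of four atoms made up of the methylene carbon C5, C6, the aldehyde carbon C8 and the carbonyl oxygen O3, with double bonds C5-C6 and C8-O3. The alkene is the same molecule in both members: a five-membered ring of one oxygen and four carbons, whose double bond C9-C7 has C7 attached to the ring oxygen. Two bonds form, C5-C9 and O3-C7, and no bond breaks outright. C5-C6 drops to a single bond, C8-O3 drops to a single bond, C9-C7 drops to a single bond, and C6-C8 rises to a double bond. C6 is one of the two inner carbons of the heterodiene and forms no new bond; it stands next to C5, an atom that gains a bond. Each product is a fused bicycle: a six-membered ring of O3, C8, C6, C5, C9 and C7 shares C9-C7 with the five-membered ring of the alkene. C7 there bears two oxygens, O3 and the ring oxygen.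

All barriers here are electronic energies from one level, B3LYP-D3(BJ)/def2-SVP; which barrier is the lower is said only for gaps over 1.0 kcal/mol; either member's barrier starts from the separated molecules; the geometries come from the gas phase for both media. In the gas phase the barrier is 6.5 kcal/mol for the chloro member and 11.0 kcal/mol for the fluoro member: the chloro member has the lower barrier, by 4.5 kcal/mol. In a conductor-like polarizable continuum model of acetonitrile one finds a barrier of 5.0 kcal/mol for the chloro member and of 9.5 kcal/mol for the fluoro member; the chloro member's is the lower by 4.5 kcal/mol. The change from the gas phase to the conductor-like model of acetonitrile moves the chloro member's barrier by -1.5 kcal/mol and the fluoro member's by -1.5 kcal/mol; the gap, the fluoro member's barrier less the chloro member's, stays at +4.5 kcal/mol: unchanged to the tenth. For the 110 pairs counted in this class, which 138 reactions make up, a barrier's move has a median size of 1.0 kcal/mol, a gap's move one of 0.5 kcal/mol, and eight of ten gaps move by no more than 1.3 kcal/mol; the order that is called in the gas phase, in 65 pairs, stands in the conductor-like model of acetonitrile in 63, is turned round in none and is too close to call in 2; this pair is one of those counted. Should a further pair of this class come up, the gap in the conductor-like model of acetonitrile is usually found within 1.3 kcal/mol of the gap in the gas phase; a barrier by itself moves by 1.0 kcal/mol in the median, at least twice as far as a gap (0.5 kcal/mol); none of these numbers says how accurate the continuum model is. With 0.0 kcal/mol, the move of this pair's gap lies within the allowance of 1.3 kcal/mol; the order of the two holds, with the chloro member the lower in the gas phase as in the conductor-like model of acetonitrile.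

How often such an estimate holds was counted on some computed cases of the class; for further cases it may hold less often.

On the same geometries the more reliable ωB97M-V/def2-TZVP gives gas-phase barriers of 14.6 kcal/mol for the chloro member and 19.2 kcal/mol for the fluoro member.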